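In `FC(F)[N+:6]([CH-:8][CH:1]=[CH2:2])=[CH2:7]>>FC(F)[N:6]1[CH:8]=[CH:1][CH2:2][CH2:7]1` the bond to be made is C7-C2, between two methylene ends, and no bond is broken. The reactant is neutral overall and carries two formal charges: N6 is positive and C8 is negative. N6 bears a difluoromethyl group and is joined to C7, a methylene end, by a double bond and to C8 by a single bond. C8 bears one hydrogen and a vinyl group, whose inner carbon C1 stands next to C8 and whose outer carbon C2 is the other methylene end. In the drawing, N6-C7 drops to a single bond, C1-C2 drops to a single bond and C8-C1 rises to a double bond. The formal charges on N6 and C8 disappear. The product has a new five-membered ring of one nitrogen and four carbons. In this ring C7 and C2 are neighbouring methylene groups, and C8 and C1 each bear one hydrogen.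

The numbers of 35 reactions of our own computing, each, as drawn, a 1,5-electrocyclisation of a C-vinyl azomethine ylide, stand together on a card (a summary in numbers, counted over reactions of one class) of this reaction's class; without exception they start from an azomethine ylide with a CH2 end, a vinyl group as the only group on its other carbon and a carbon group other than methyl on nitrogen. The level is ωB97M-V/def2-TZVP//B3LYP-D3(BJ)/def2-SVP in the gas phase, the energies are electronic, and a barrier counts from the minimum at the reactant end of the path. Eight of ten barriers of the card lie between 7.6 kcal/mol and 9.4 kcal/mol; the median is 8.1 kcal/mol. How far the median of the others carries as an estimate, the members show: left out in turn and given it, they are missed by 0.8 kcal/mol on the mean; for 89% of them it lies within two kcal/mol. The estimate for this reaction is 8.1 kcal/mol: the median of the members beside it. The calculation on this reaction itself puts the barrier at 6.7 kcal/mol. This reaction's barrier falls under the lower end of the span of eight of ten of the card's barriers. By 1.4 kcal/mol the estimate is too high: a miss larger than the card's mean error, 0.8 kcal/mol. At the saddle point, eight of ten of the card's reactions show C7-C2 at 2.46 Å to 2.52 Å; estimate 2.49 Å, calculation 2.53 Å.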